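Student: In the step `C=[C:1]=[C:8](N)[NH:7][CH3:3]>>[H]/[N:7]=[C:8](/N)[C:1](=C)[CH3:3]`, what does the methyl group do, and what does that cost?

Tutor: Read the reactant `C=[C:1]=[C:8](N)[NH:7][CH3:3]` as drawn. C8 carries two nitrogen groups: an amino group that takes no part, and N7, which bears one hydrogen and the methyl carbon C3. On its other side C8 is double-bonded to C1, and C1 is the middle carbon of an allene, double-bonded in turn to a terminal methylene group. In the product `[H]/[N:7]=[C:8](/N)[C:1](=C)[CH3:3]` the methyl carbon C3 sits on C1, N7 keeps its hydrogen, and the methylene group stays double-bonded to C1.

So the list of changes is short. C3-N7 breaks. C3-C1 forms. C8-C1 drops to a single bond, and C8-N7 rises to a double bond. The four atoms C3, N7, C8 and C1 close a ring of four atoms at the transition state, with the methyl carbon held between the nitrogen it leaves and the carbon it joins. What we want to know is this: how long are the two bonds to C3 at the saddle point, how far has each changed, and what has become of the two bonds at C8?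

The energies are electronic energies at B3LYP-D3/TZVP in the gas phase, each side as the set optimised it: the energies and the saddle point come from the RGD1 data set, which assigned the saddle point to this reaction with a trained classifier and reports no path followed from it at a DFT level. Ours are the bond orders (Wiberg, IAO basis) and the IAO charges, at B3LYP-D3(BJ)/def2-SVP on the set's geometries. The set lists the step the other way round, so the barrier at the set's level is counted from the set's energies of the saddle point and of the side told here as the reactant.

The optimised saddle point has lengths of 2.06 Å for C3-N7 and 2.31 Å for C3-C1 at the transition state. On how far each has come: C3-N7 has made 55% of its change in bond order, and C3-C1 has made 43% of its change in bond order. The bond orders themselves show C3-N7 with a bond order of 0.46 and C3-C1 with a bond order of 0.46. Across the ring, the backbone has C8-C1 with a bond order of 1.19 and C8-N7 with a bond order of 1.50.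

Which side does the saddle point look like? In the calculation, the two forming and breaking bonds have made 49% of their change in bond order on average, and the transition state is central.

Now the height. Holding a methyl carbon between two atoms in this ring comes with a barrier of 68.0 kcal/mol above the reactant. How do the two sides compare? The computed energies give a reaction energy of -31.6 kcal/mol. For the way back, the calculation finds a 99.6 kcal/mol reverse barrier above the product.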